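Question: which bonds have to be made and broken, between which labelled atoms, in `CC(=O)[C:6]#[N+:4][N-:5]C.C[C:7]#[C:2]Br>>CC(=O)[c:6]1[n:4][n:5](C)[c:7](C)[c:2]1Br`, and what barrier does the step have?

As drawn, from left to right, this step is a 1,3-dipolar cycloaddition of a nitrile imine to an alkyne.

Two bonds have to be made: C6-C2 and N5-C7. As drawn, none has to be broken outright, for nothing leaves either molecule and every atom of the two reactants reappears in the product. The change in the remaining bonds lies in the multiple bonds. C6-N4 is a triple bond in the nitrile imine and C2-C7 is a triple bond in the alkyne, and each of them becomes a bond of the new ring. N4-N5 is the link between the two nitrogens of the nitrile imine.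

The nitrile imine `CC(=O)[C:6]#[N+:4][N-:5]C` is a chain of C6, N4 and N5. C6 carries an acetyl group, N4 carries the formal positive charge, and N5 carries the formal negative charge and a methyl group. Neither C6 nor N4 bears a hydrogen. The alkyne `C[C:7]#[C:2]Br` has two different ends: C7 carries a methyl group and C2 carries a bromine atom. The pairing as drawn is therefore a definite one, with C6 bonded to the bromine-bearing C2 and N5 bonded to the methyl-bearing C7. At the saddle point the reacting atoms form a ring of five atoms.

The product `CC(=O)[c:6]1[n:4][n:5](C)[c:7](C)[c:2]1Br` is a pyrazole, a neutral five-membered ring with no formal charges left, in which C6 bears the acetyl group, N5 and C7 a methyl group each, and C2 the bromine atom.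

Geometries from B3LYP-D3(BJ)/def2-SVP; on them electronic energies in the gas phase, barriers from the separated molecules.

This step's barrier reads 7.3 kcal/mol at B3LYP-D3(BJ)/def2-SVP and 10.6 kcal/mol at ωB97M-V/def2-TZVP, a move by +3.3 kcal/mol.

Eight of ten of the 103 steps of its class computed alike show a move between +2.6 kcal/mol and +4.8 kcal/mol, with a median of +3.5 kcal/mol: this step lies inside that span.

For a next step of this class computed alike: add the class's median to the barrier at B3LYP-D3(BJ)/def2-SVP and allow for 1.3 kcal/mol: so near the sum came to the barrier at ωB97M-V/def2-TZVP in eight of ten or more of these steps.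

On this step itself 7.3 kcal/mol with the median added gives 10.8 kcal/mol, 0.2 kcal/mol from the 10.6 kcal/mol at ωB97M-V/def2-TZVP: within that allowance.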